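Bonds to make and break, labels as in `C[C:4](C)=[N:3]/[C:1](C)=[N:9]/N>>C[C:4]1(C)[N:3]=[C:1](C)[N:9]1N`: C4-N9 has to form, no bond is lost outright, and C4-N3, C1-N3 and C1-N9 each change order. Its class: steps of two public data sets, computed anew, in which bonds between the same elements form, break and change their order in the same pattern.

Note to self: there is one molecule on each side and the same atoms on both, so this is an isomerisation. The reactant `C[C:4](C)=[N:3]/[C:1](C)=[N:9]/N` is an open chain. Its reacting part runs C4, N3, C1, N9, four atoms in a row, with C4 and N9 as the two ends. C4 carries two methyl groups and a double bond to N3. N3 is bonded to C4 and C1 and to nothing else, with no hydrogen on it. C1 carries one methyl group, a single bond to N3 and a double bond to N9. N9 carries the amino group through a nitrogen-nitrogen single bond. None of the four reacting atoms has a hydrogen, and no formal charge stands anywhere in either structure.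

Now the changes, bond by bond. C4-N9 forms and ties the two ends of the chain to each other. C4-N3 drops to a single bond. C1-N3 rises to a double bond. C1-N9 drops to a single bond. The amino group keeps its two hydrogens and its nitrogen-nitrogen bond, and the three methyl groups stay on the carbons that carry them in the reactant. What is new in `C[C:1]1=[N:3][C:4](C)(C)[N:9]1N` is a four-membered ring, with two methyl groups on its saturated carbon C4, one methyl group on C1 and the amino group on N9.

Geometries from B3LYP-D3(BJ)/def2-SVP; on them electronic energies in the gas phase, barriers from the minimum at the reactant end of the path. This step's barrier reads 32.1 kcal/mol at M06-2X/def2-TZVP and 29.8 kcal/mol at ωB97M-V/def2-TZVP, a move by -2.3 kcal/mol. In its class, 33 steps computed alike, the same change comes to -1.9 kcal/mol in the median and to between -2.3 kcal/mol and -1.4 kcal/mol in eight of ten: this step lies at the lower edge of that span. Add the class's median to a barrier at M06-2X/def2-TZVP: in eight of ten or more of these steps the sum lay within 0.5 kcal/mol of the barrier at ωB97M-V/def2-TZVP; on a next step of the class allow for as much. On this step itself 32.1 kcal/mol with the median added gives 30.2 kcal/mol, 0.4 kcal/mol from the 29.8 kcal/mol at ωB97M-V/def2-TZVP: within that allowance; taken as it is, the barrier at M06-2X/def2-TZVP misses that at ωB97M-V/def2-TZVP by 2.3 kcal/mol; this step is one of the 33 steps counted.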